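`Fc1ccccc1[C:8]#[N+:2][S-:7].c1coc([CH:3]=[CH2:9])n1`

Two bonds have to be made in this step, C8-C9 and S7-C3, and you can read both off the reaction as drawn: `Fc1ccccc1[C:8]#[N+:2][S-:7].c1coc([CH:3]=[CH2:9])n1>>Fc1ccccc1[C:8]1=[N:2][S:7][C@@H:3](c2ncco2)[CH2:9]1`. What becomes of the bonds already there? C8-N2 is a triple bond on the left and a double bond on the right, and C9-C3 drops to a single bond. No bond breaks outright. On the left, N2 carries a positive formal charge and S7 a negative one; on the right, neither does. Count the new ring in the product: C8, N2, S7, C3 and C9, five atoms. C3 keeps its five-membered ring as a substituent, and C8 keeps the fluorinated benzene ring.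

As drawn, from left to right, this step is a 1,3-dipolar cycloaddition of a nitrile sulfide to an alkene.

The saddle point and the minima on both sides were optimised at B3LYP-D3(BJ)/def2-SVP, and every other level here is a single point on those geometries. How high is the barrier? And how far apart do the levels put it? Keep one thing in mind: what follows is electronic energy at B3LYP-D3(BJ)/def2-SVP in the gas phase wherever nothing else is named, with each barrier counted from the separated molecules.

The starting value is a 2.4 kcal/mol barrier in electronic energy above the separated molecules at B3LYP-D3(BJ)/def2-SVP in the gas phase. The first single point yields a 3.0 kcal/mol barrier in electronic energy above the separated molecules at B3LYP-D3(BJ)/6-31G(d)//B3LYP-D3(BJ)/def2-SVP in the gas phase. With the next basis set you get a 4.9 kcal/mol barrier in electronic energy above the separated molecules at B3LYP-D3(BJ)/def2-TZVP//B3LYP-D3(BJ)/def2-SVP in the gas phase. Now take the next functional, where the calculation arrives at a 7.2 kcal/mol barrier in electronic energy above the separated molecules at M06-2X/6-31G(d)//B3LYP-D3(BJ)/def2-SVP in the gas phase. Its second basis set brings an 8.7 kcal/mol barrier in electronic energy above the separated molecules at M06-2X/def2-TZVP//B3LYP-D3(BJ)/def2-SVP in the gas phase. The remaining single point returns a 3.8 kcal/mol barrier in electronic energy above the separated molecules at PBE0-D3(BJ)/def2-TZVP//B3LYP-D3(BJ)/def2-SVP in the gas phase.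

Now the reaction energies, which compare the two sides of the step. What do you find for them? You start with a reaction energy in electronic energy between the separate, relaxed molecules of the two sides at B3LYP-D3(BJ)/def2-SVP in the gas phase that comes to -42.2 kcal/mol. The first single point yields a reaction energy in electronic energy between the separate, relaxed molecules of the two sides at B3LYP-D3(BJ)/6-31G(d)//B3LYP-D3(BJ)/def2-SVP in the gas phase that comes to -42.9 kcal/mol. Then comes a reaction energy in electronic energy between the separate, relaxed molecules of the two sides at B3LYP-D3(BJ)/def2-TZVP//B3LYP-D3(BJ)/def2-SVP in the gas phase that comes to -38.4 kcal/mol. The next functional brings a reaction energy in electronic energy between the separate, relaxed molecules of the two sides at M06-2X/6-31G(d)//B3LYP-D3(BJ)/def2-SVP in the gas phase that comes to -48.3 kcal/mol. Its second basis set gives a reaction energy in electronic energy between the separate, relaxed molecules of the two sides at M06-2X/def2-TZVP//B3LYP-D3(BJ)/def2-SVP in the gas phase that comes to -44.5 kcal/mol. The remaining single point returns a reaction energy in electronic energy between the separate, relaxed molecules of the two sides at PBE0-D3(BJ)/def2-TZVP//B3LYP-D3(BJ)/def2-SVP in the gas phase that comes to -49.4 kcal/mol.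

How far does each single point stand from the geometry's own level? Go back through the barriers in the same order. To begin, in electronic energy in the gas phase, the change from B3LYP-D3(BJ)/def2-SVP to B3LYP-D3(BJ)/6-31G(d)//B3LYP-D3(BJ)/def2-SVP moves the barrier, counted from the separated molecules, by 0.5 kcal/mol, which counts as about the same. Then, in electronic energy in the gas phase, the change from B3LYP-D3(BJ)/def2-SVP to B3LYP-D3(BJ)/def2-TZVP//B3LYP-D3(BJ)/def2-SVP raises the barrier, counted from the separated molecules, by 2.5 kcal/mol. Turning to the next functional, in electronic energy in the gas phase, the change from B3LYP-D3(BJ)/def2-SVP to M06-2X/6-31G(d)//B3LYP-D3(BJ)/def2-SVP raises the barrier, counted from the separated molecules, by 4.7 kcal/mol. With its second basis set, in electronic energy in the gas phase, the change from B3LYP-D3(BJ)/def2-SVP to M06-2X/def2-TZVP//B3LYP-D3(BJ)/def2-SVP raises the barrier, counted from the separated molecules, by 6.3 kcal/mol. For the remaining single point, in electronic energy in the gas phase, the change from B3LYP-D3(BJ)/def2-SVP to PBE0-D3(BJ)/def2-TZVP//B3LYP-D3(BJ)/def2-SVP raises the barrier, counted from the separated molecules, by 1.4 kcal/mol.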